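Which bonds have to be made and broken in `[H]/N=[C:9](/[N:8]=[N:1]/C)[CH:5]=C>>[H]/N=[C-:9]/[N+:8](=[N:1]/C)[CH:5]=C`, and what barrier does this step carry? The bonds that change in this step: a carbon-nitrogen bond forms and a carbon-carbon bond breaks; the members of its class, steps that start from one molecule, drawn from two public data sets and recomputed here, share this pattern. The class takes in which changing bonds share an atom and leaves out all else in a structure; in size the members go up to 10 non-hydrogen atoms. C5-N8 is the bond to be made and C9-C5 the bond to be broken, and the two bonds share C5. The reactant is an open-chain azo compound. Its carbon C9 carries three groups: an imine nitrogen with one hydrogen on it, the vinyl group through C5, and the azo unit through N8. C5 bears one hydrogen and is double-bonded to a terminal methylene. N8 is double-bonded to N1 and has C9 as its one other neighbour, while N1 bears a methyl group. The vinyl group has to pass from C9 to the adjacent N8. In the product, the new C5-N8 bond gives N8 three neighbours, C9, C5 and N1, and a formal positive charge. C9 has lost C5, has the imine nitrogen and N8 as its two neighbours, and bears a formal negative charge. The two formal charges cancel, and the product is neutral overall. Counted from the minimum at the reactant end of the path: electronic energies, gas phase, geometries from B3LYP-D3(BJ)/def2-SVP throughout. Between M06-2X/def2-TZVP and ωB97M-V/def2-TZVP this step's barrier moves by +3.3 kcal/mol: from 76.4 kcal/mol to 79.7 kcal/mol. The 297 steps of its class computed alike show -0.6 kcal/mol in the median for that change, eight of ten between -1.4 kcal/mol and +2.3 kcal/mol: this step lies over the upper end of that span. Here the allowance outweighs the class's median move, -0.6 kcal/mol; take the barrier at M06-2X/def2-TZVP of a next step computed alike and add the median of its class; the barrier at ωB97M-V/def2-TZVP should lie within 2.9 kcal/mol of that: the sum lay that near in eight of ten or more of the steps counted. Left as it stands, this step's 76.4 kcal/mol at M06-2X/def2-TZVP lies 3.3 kcal/mol from its barrier at ωB97M-V/def2-TZVP; the sum with the median, 75.8 kcal/mol, is 3.9 kcal/mol off, outside the allowance; here the barrier at M06-2X/def2-TZVP taken as it is lies nearer than the sum. This step is one of the 297 steps counted.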